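`C[Se:1]c1cccc(F)c1.C[C:3](=[O:9])[O:5][OH:4]`

Se1 carries two groups: a methyl group and a phenyl ring with a fluorine meta to the selenium. In the other molecule, O4 bears H4 and is joined to O5. O5 sits on C3, and C3 carries a methyl group and the doubly bonded O9.

The whole step, with these labels, is `C[Se:1]c1cccc(F)c1.C[C:3](=[O:9])[O:5][OH:4]>>C[Se@@:1](c1cccc(F)c1)=[O:4].C[C:3]([OH:9])=[O:5]`.

As drawn, from left to right, this step is an oxidation of a selenide to the selenoxide by a peracid.

Two bonds form, Se1-O4 and H4-O9, and two break, O4-H4 and O4-O5. At C3 the drawing shifts the double bond: O5-C3 rises to a double bond and C3-O9 drops to a single bond. What number belongs to the climb to the saddle point of this step? And where does that number go when the kind of energy changes?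

Energies are given in electronic energy at ωB97M-V/def2-TZVP//B3LYP-D3(BJ)/def2-SVP in the gas phase and a barrier is counted from the complex of the two partners, unless something else is named. The climb comes out as a 21.1 kcal/mol barrier in electronic energy above the complex of the two partners at ωB97M-V/def2-TZVP//B3LYP-D3(BJ)/def2-SVP in the gas phase.

What becomes of that figure with zero-point energy? The step has a 19.9 kcal/mol barrier in electronic energy with zero-point energy above the complex of the two partners at ωB97M-V/def2-TZVP//B3LYP-D3(BJ)/def2-SVP in the gas phase. At B3LYP-D3(BJ)/def2-SVP in the gas phase, electronic energy with zero-point energy in place of electronic energy lowers the barrier, counted from the complex of the two partners, by 1.2 kcal/mol.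

And with enthalpy? Here the step shows a 19.7 kcal/mol barrier in enthalpy above the complex of the two partners at ωB97M-V/def2-TZVP//B3LYP-D3(BJ)/def2-SVP in the gas phase. At B3LYP-D3(BJ)/def2-SVP in the gas phase, enthalpy in place of electronic energy lowers the barrier, counted from the complex of the two partners, by 1.4 kcal/mol.

Free energy is the next kind. For harmonic modes the calculation finds a 19.9 kcal/mol barrier in free energy (harmonic, 1 atm) above the complex of the two partners at ωB97M-V/def2-TZVP//B3LYP-D3(BJ)/def2-SVP in the gas phase. At B3LYP-D3(BJ)/def2-SVP in the gas phase, free energy (harmonic, 1 atm) in place of electronic energy lowers the barrier, counted from the complex of the two partners, by 1.2 kcal/mol.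

How far does the treatment of the low modes matter? After Grimme, the step has a 19.9 kcal/mol barrier in free energy (low modes after Grimme, 1 atm) above the complex of the two partners at ωB97M-V/def2-TZVP//B3LYP-D3(BJ)/def2-SVP in the gas phase.

That leaves the standard state. The standard state of a free energy names the reference at which each species is counted, and for a dissolved species that reference is a fixed concentration. With harmonic modes, this choice gives a 19.9 kcal/mol barrier in free energy (harmonic, 1 M) above the complex of the two partners at ωB97M-V/def2-TZVP//B3LYP-D3(BJ)/def2-SVP in the gas phase. With low modes after Grimme, it gives a 19.9 kcal/mol barrier in free energy (low modes after Grimme, 1 M) above the complex of the two partners at ωB97M-V/def2-TZVP//B3LYP-D3(BJ)/def2-SVP in the gas phase.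

Where does the step lead? The path closes with a reaction energy that comes to -34.8 kcal/mol in electronic energy between the minima at the two ends of the path at B3LYP-D3(BJ)/def2-SVP in the gas phase. It also closes with a reaction energy that comes to -37.9 kcal/mol in electronic energy between the minima at the two ends of the path at ωB97M-V/def2-TZVP//B3LYP-D3(BJ)/def2-SVP in the gas phase.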